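Before any energy, what does the drawing itself say? In `c1ccc(O[C:3]([CH:10]=[C:7]=[O:5])=[O:9])cc1` the phenoxy group sits on C3, and C3 also carries the acyl oxygen O9. Next to C3 stands C10, a carbon with one hydrogen, and C10 is joined to the ketene carbon C7, which holds O5. In `C[C:1]#[CH:6]` the methyl group sits on C1, and C6 at the other end of the triple bond carries a hydrogen.

Which atoms have to meet? O9 and C7 take up the new bonds on one side, C1 and C6 on the other. Two pairings are possible. Each product as drawn holds a six-membered ring.

One pairing sets the substituted carbon at the ketene carbon: `c1ccc(O[C:3]([CH:10]=[C:7]=[O:5])=[O:9])cc1.C[C:1]#[CH:6]>>C[c:1]1[c:7](=[O:5])[cH:10][c:3](Oc2ccccc2)[o:9][cH:6]1`. Here C7-C1 forms and O9-C6 forms. In that product the methyl-bearing C1 stands next to C7, and C6 stands next to O9. The other pairing sets the substituted carbon at the acyl oxygen: `c1ccc(O[C:3]([CH:10]=[C:7]=[O:5])=[O:9])cc1.C[C:1]#[CH:6]>>C[c:1]1[o:9][c:3](Oc2ccccc2)[cH:10][c:7](=[O:5])[cH:6]1`. Here O9-C1 forms and C7-C6 forms. In that product the methyl-bearing C1 stands next to O9, and C6 stands next to C7. In both products the phenoxy group stays on C3, C10 stands between C3 and C7, and O5 stays on C7.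

What could be said from the structures alone, with no calculation at hand? The forecaster reasoned that the ketene carbon C7 would be the natural site of attack. It reasoned that the methyl group would best stabilise positive charge on C1, and that attack should therefore come from the terminal carbon C6. The forecaster argued that the oxygen O9 should then quench the charge on C1. The forecaster thought that the rival pairing would place the charge on C6, where the methyl group could not stabilise it. The forecaster expected that the path with the substituted carbon at acyl oxygen would have the lower barrier by a moderate margin.

What follows is electronic energy at ωB97M-V/def2-TZVP on geometries from B3LYP-D3(BJ)/def2-SVP in the gas phase wherever nothing else is named, with each barrier counted from the separated molecules. On the order of the two paths, the blind forecast that the substituted carbon at acyl oxygen path would have the lower barrier holds: the barrier in electronic energy above the separated molecules at ωB97M-V/def2-TZVP//B3LYP-D3(BJ)/def2-SVP in the gas phase on the substituted carbon at ketene carbon path, 26.6 kcal/mol, is higher than that on the substituted carbon at acyl oxygen path, 21.3 kcal/mol. As for the size of the separation, the blind forecast of 4.0 kcal/mol for the gap by which the substituted carbon at acyl oxygen path would lie below the other, both barriers taken in electronic energy above the separated molecules at ωB97M-V/def2-TZVP//B3LYP-D3(BJ)/def2-SVP in the gas phase, came out 1.3 kcal/mol too small, which counts as a hit.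

Two heights still say nothing about the atoms. How far apart do the reacting ends stand at each saddle point? The optimised structure with C1 at C7 has O9-C6 at 2.21 Å and C7-C1 at 2.12 Å at the transition state of the substituted carbon at ketene carbon path. The rival structure, with C1 at O9, has O9-C1 at 2.37 Å and C7-C6 at 1.91 Å at the transition state of the substituted carbon at acyl oxygen path.

A second measure is needed beside the distances: by bond order is meant the Wiberg bond order in the IAO basis, at B3LYP-D3(BJ)/def2-SVP. How far has each new bond come with C1 at C7? O9-C6 stands at 16% of its change in bond order at the transition state of the substituted carbon at ketene carbon path, and C7-C1 stands at 32% of its change in bond order. And with C1 at O9? O9-C1 stands at 10% of its change in bond order at the transition state of the substituted carbon at acyl oxygen path, and C7-C6 stands at 43% of its change in bond order. Within that one structure, C7-C6 is further along than O9-C1 at the transition state of the substituted carbon at acyl oxygen path.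

Where do the two saddle points stand on their paths? The transition state is early in both paths.

What does the comparison come to? The substituted carbon at acyl oxygen path is favoured over the substituted carbon at ketene carbon path, of the paths computed. In the calculation, the barrier in electronic energy above the separated molecules at ωB97M-V/def2-TZVP//B3LYP-D3(BJ)/def2-SVP in the gas phase of the substituted carbon at acyl oxygen path lies 5.3 kcal/mol below that of the substituted carbon at ketene carbon path.

What of the products themselves? The reaction energy in electronic energy between the separate, relaxed molecules of the two sides at ωB97M-V/def2-TZVP//B3LYP-D3(BJ)/def2-SVP in the gas phase on the substituted carbon at acyl oxygen path, -46.2 kcal/mol, is lower than that on the substituted carbon at ketene carbon path, -44.3 kcal/mol.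

A last question concerns the method behind the geometries: what does it give for the two barriers? The barrier in electronic energy above the separated molecules at B3LYP-D3(BJ)/def2-SVP in the gas phase on the substituted carbon at acyl oxygen path, 13.8 kcal/mol, is lower than that on the substituted carbon at ketene carbon path, 18.5 kcal/mol.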